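Bonds to make and unmake in `CC(C)/[CH:2]=[S+:6]/[O-:1].CNC(=O)[CH:9]=[CH2:3]>>CNC(=O)[C@@H:9]1[C@H:2](C(C)C)[S:6][O:1][CH2:3]1`: C2-C9 and O1-C3 are the new ones, and those two are all that form. As drawn, from left to right, this step is a 1,3-dipolar cycloaddition of a sulfine (a thiocarbonyl oxide) to an alkene.

Who is who. The sulfine is a chain of three heavy atoms, C2, S6 and O1, with S6 in the middle. C2 is double-bonded to S6, S6 carries the formal plus charge and O1 the formal minus. C2 also holds one hydrogen and an isopropyl group, and S6 has no other group on it. The alkene is an acrylamide with a methyl group on the nitrogen. C9 is the inner alkene carbon, holding one hydrogen and the amide carbonyl carbon. C3 is the methylene end, with two hydrogens and no other group.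

The pairing, read off the labels. The carbon end of the sulfine, C2, goes onto C9, the alkene carbon that carries the amide. The oxygen end, O1, goes onto the methylene end, C3. C2-C9 therefore joins the carbon with the isopropyl group to the carbon with the amide, and O1-C3 joins oxygen to the methylene carbon.

Bookkeeping on the old bonds. C2-S6 drops to a single bond. C9-C3 drops to a single bond. S6-O1 is drawn as a single bond on both sides of the arrow. Nothing is drawn as broken: every pair of atoms bonded in the reactants is still bonded in the product. The formal charges on S6 and O1 are gone in the product, which is drawn with no charge on any atom.

The product is a saturated ring of five atoms, running C2, S6, O1, C3, C9 and back to C2. The isopropyl group stays on C2 and the amide on C9, so the two groups stand on neighbouring ring carbons. C3 is now a ring methylene between O1 and C9. S6 is bonded to C2 and O1 and has no group outside the ring. C2 and C9 are both drawn as defined stereocentres.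

At the saddle point the reacting atoms form a ring of five atoms, and the shape there is endo, with the amide carbonyl group s-trans to the reacting C9-C3 double bond.

Energies are electronic, at B3LYP-D3(BJ)/def2-SVP in the gas phase, counted from the complex of the two partners; how far a bond has come means the share made of its change in Wiberg bond order between the path's two ends. The barrier comes to 15.3 kcal/mol, the reaction energy to -30.0 kcal/mol. The saddle point in numbers: C2-C9 2.29 Å (bond order 0.34) and O1-C3 2.02 Å (bond order 0.40). The 299 steps of its class, computed alike, have a median of 37% for how far the two forming bonds have come at the saddle point, and eight of ten lie between 33% and 39%; here it is 38% on the mean: this step lies at the upper edge of that span, within a point of its end. These steps split at their median reaction energy, -30.6 kcal/mol: the more downhill half has its saddle points at a median of 36%, the other half at 38%: in this class the bonds have come less far at the saddle points of the more downhill steps; this step is of the less downhill half. Three classes computed alike, in the order of their median reaction energies, each with that median and with the median of how far the bonds have come at its saddle points: 274 steps of the kind a retro-Diels-Alder loss of dinitrogen from a 3,6-dihydropyridazine to a diene: -31.5 kcal/mol, 38%; this step's own class, 299 steps: -30.6 kcal/mol, 37%; 508 steps of the kind a [1,5]-sigmatropic hydrogen shift: -3.4 kcal/mol, 49%. Within 4 points of the median of this step's class: there lie eight of ten or more of its steps, and so much a next step of the class has to allow for; less far the more downhill that next step is. The def2-SVP basis is too small for the bonds of oxidised sulfur. On the same geometries the more reliable ωB97M-V/def2-TZVP gives this step a barrier of 23.2 kcal/mol and a reaction energy of -24.3 kcal/mol. At ωB97M-V/def2-TZVP the median reaction energy for this step's class would be about -27 kcal/mol in place of -30.6 kcal/mol.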